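`CC(C)O[C:1](=[O:4])[CH:2]=[C:5]=[O:8].FC(F)(F)[CH:3]=[O:6]>>CC(C)O[C:1]1=[CH:2][C:5](=[O:8])[O:6][C@@H:3](C(F)(F)F)[O:4]1`

`CC(C)O[C:1](=[O:4])[CH:2]=[C:5]=[O:8].CC[CH:3]=[O:6]>>CC[C@@H:3]1[O:4][C:1](OC(C)C)=[CH:2][C:5](=[O:8])[O:6]1`

One class holds both reactions shown: taken from left to right as drawn, either one is a [4+2] cycloaddition of an alpha-oxoketene with a carbonyl compound to a 1,3-dioxin-4-one.

The single change between the two: the trifluoromethyl member carries a trifluoromethyl group on C3, the ethyl member an ethyl group on C3. Left-hand side, both members: two separate molecules. One is the same in both, `CC(C)O[C:1](=[O:4])[CH:2]=[C:5]=[O:8]`: an isopropyl ester whose carbonyl carbon C1, double-bonded to O4, is joined through C2 to the ketene carbon C5, with O8 on C5. The other is an aldehyde with its carbonyl at C3 and O6: `FC(F)(F)[CH:3]=[O:6]` for the trifluoromethyl member, `CC[CH:3]=[O:6]` for the ethyl member. Right-hand side: one molecule each, `CC(C)O[C:1]1=[CH:2][C:5](=[O:8])[O:6][C@@H:3](C(F)(F)F)[O:4]1` for the trifluoromethyl member and `CC[C@@H:3]1[O:4][C:1](OC(C)C)=[CH:2][C:5](=[O:8])[O:6]1` for the ethyl member. Each holds a six-membered ring. Going round it, the ring atoms are O4, C1, C2, C5, O6 and C3. New on the right, in both members: O4-C3 forms, and C5-O6 forms. Gone are the double bonds of the left-hand side at three places: C3-O6 drops to a single bond, O4-C1 drops to a single bond, and C2-C5 drops to a single bond. C1-C2 rises to a double bond. The changed group stands directly on C3 on both sides, so it sits on an atom whose bonds change. On the left C3 is the aldehyde carbon; on the right it is the ring carbon between O4 and O6, with the group and one hydrogen as its other two neighbours.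

A difference of 1.0 kcal/mol or less is too close to call; above that, the lower reaction energy is the more negative or less positive one; a reaction energy is, for both members, the difference between the separate, relaxed molecules of the two sides, left-hand side subtracted from right-hand side; neither the level nor the medium changes: each number is a reaction energy at B3LYP-D3(BJ)/def2-SVP in the gas phase; neither kind of energy has structures of its own: structures and harmonic frequencies are those of B3LYP-D3(BJ)/def2-SVP; free energy is meant at 298.15 K, with each molecule as an ideal gas at 1 atm; a product that is one molecule has less free motion than the two reactants had, and only the free energy counts that loss of entropy.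

The reaction energies in electronic energy are -23.9 kcal/mol (the trifluoromethyl member) and -21.1 kcal/mol (the ethyl member); the two differ by 2.8 kcal/mol, with the trifluoromethyl member the lower.

In free energy the trifluoromethyl member shows a reaction energy of -5.1 kcal/mol, the ethyl member one of -1.9 kcal/mol: the trifluoromethyl member is lower in reaction energy by 3.2 kcal/mol.

Run the ethyl member's reaction forwards and the trifluoromethyl member's backwards, on paper: the energy of that exchange is the ethyl member's reaction energy less the trifluoromethyl member's.

The step from electronic energy to free energy changes the reaction energy of the trifluoromethyl member by +18.8 kcal/mol and that of the ethyl member by +19.2 kcal/mol; the difference was +2.8 kcal/mol and becomes +3.2 kcal/mol: a change of 0.4 kcal/mol.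

From 468 reactions of this class 824 pairs were formed and counted: the median sizes are 19.7 kcal/mol for the shift of a reaction energy and 0.4 kcal/mol for the change of a difference; in eight pairs out of ten the change stays at 0.8 kcal/mol or less; of 551 pairs with a lower member in electronic energy, that member is still the lower in free energy in 498, the other one in 3, and the call is too close in 50; this pair is part of that count.

On a further pair from this class, no correction is applied: the difference in electronic energy is taken over in free energy, and eight times out of ten that misses by 0.8 kcal/mol or less; in 498 of the 551 ranked pairs the lower member stays the same; single reaction energies are shifted at least twice as much, 19.7 kcal/mol against 0.4 kcal/mol in the median; what is measured is the change of the kind of energy, not the error of the harmonic treatment.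

Held against that rule, this pair's difference changes by 0.4 kcal/mol, within the rule's 0.8 kcal/mol; the trifluoromethyl member stays the lower member, in electronic energy and in free energy.

How often such an estimate holds was counted on some computed cases of the class; for further cases it may hold less often.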